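The forecaster could see the drawn structures, the bonds that change, the level and the medium, and it could see no number of the calculation. The step before it was `CCOC(=O)/[CH:1]=[CH:5]/[C:6](C)(C)[S:8][C:4]#[N:7]>>CCOC(=O)[C@H:1]([CH:5]=[C:6](C)C)[N:7]=[C:4]=[S:8]`. The step drawn here, read from left to right, is a [3,3]-sigmatropic rearrangement of an allylic cyanate or thiocyanate to an isocyanate or isothiocyanate.

What does the drawing settle? C1 carries the ester group, C6 carries two methyl groups and S8, and the thiocyanate carbon C4 links S8 to N7. N7-C1 forms and S8-C6 breaks, while C6-C5 and C4-S8 rise to double bonds, N7-C4 drops from a triple to a double bond and C5-C1 drops to a single bond. The reacting atoms C1, C5, C6, S8, C4 and N7 form a ring of six atoms at the transition state.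

How long should the two changing bonds be at the transition state? The forecaster reasoned that a bond from sulfur to a tertiary carbon stretches readily. S8-C6 should therefore lie well beyond a normal single bond. The forecaster argued that the ester group makes C1 a poorer partner for the nitrogen lone pair. It reasoned that the product also gives up the conjugation between ester and alkene. N7-C1 should stay fairly long on both counts. The forecaster reasoned that N7-C1 should still be shorter than S8-C6 because nitrogen-carbon bonds are intrinsically shorter than sulfur-carbon ones.

What should the transition state look like? The forecaster concluded that bond breaking and bond making would be roughly balanced. It judged that such a structure would be central, neither clearly reactant-like nor product-like.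

How high should the barrier be? The forecaster reasoned that the tertiary carbon lowers the cost of breaking the sulfur bond. It reasoned that the ester raises the cost of forming the nitrogen bond and of giving up conjugation. The forecaster expected these two effects to roughly offset each other in a moderately demanding step.

Is there a saddle point between the two ends? The calculation locates one with a single imaginary frequency of 206i cm-1, and the path runs in one stage.

How long is the forming bond there? The optimised structure has N7-C1 measuring 2.16 Å at the transition state; the forecast of 2.25 Å for N7-C1 turned out 0.09 Å too long, which counts as a hit. The finished bond comes to N7-C1 measuring 1.43 Å at the product end of the path.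

And the breaking bond? It starts as S8-C6 measuring 1.91 Å at the reactant end of the path. The transition state itself has S8-C6 measuring 2.84 Å at the transition state; the forecast of 2.60 Å for S8-C6 turned out 0.24 Å too short.

How far has each bond come? The charges are IAO charges and the bond orders are of Wiberg's kind, in the IAO basis, at B3LYP-D3(BJ)/def2-SVP. The transition state shows N7-C1 with a bond order of 0.28 at the transition state and S8-C6 with a bond order of 0.19. Along the ring it also shows C4-S8 with a bond order of 1.56, C6-C5 with a bond order of 1.49 and N7-C4 with a bond order of 2.36. N7-C1 has covered 29% of the way to its product bond order, and S8-C6 has covered 78% of the way to its product bond order. On average the two forming and breaking bonds stand at 53% of their change in bond order, with a synchronicity of 0.54 at the transition state. The blind forecast that the transition state would be central holds: this is a central transition state. At the transition state, S8-C6 is further along than N7-C1, and along the path S8-C6 changes before N7-C1. Bond breaking and bond making are thus less balanced than the forecaster expected, with breaking ahead.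

What remains is the height of the climb. Unless something else is named, barriers are counted from the minimum at the reactant end of the path and given in electronic energy, in the gas phase, at ωB97M-V/def2-TZVP//B3LYP-D3(BJ)/def2-SVP. The step as a whole comes with a 1.0 kcal/mol reaction energy in electronic energy between the minima at the two ends of the path at ωB97M-V/def2-TZVP//B3LYP-D3(BJ)/def2-SVP in the gas phase. One set of structures, the saddle point and the minima on both sides as optimised at B3LYP-D3(BJ)/def2-SVP, gives a barrier in electronic energy above the minimum at the reactant end of the path in the gas phase of 16.6 kcal/mol at B3LYP-D3(BJ)/def2-SVP, 17.6 kcal/mol at B3LYP/6-31G(d), 17.7 kcal/mol at B3LYP-D3(BJ)/def2-TZVP, 25.1 kcal/mol at M06-2X/6-31G(d) and 26.6 kcal/mol at ωB97M-V/def2-TZVP. The blind forecast of 27.0 kcal/mol for the barrier in electronic energy above the minimum at the reactant end of the path at ωB97M-V/def2-TZVP//B3LYP-D3(BJ)/def2-SVP in the gas phase turned out 0.4 kcal/mol too high, which counts as a hit.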